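The bonds to be broken in `N#Cc1cccc([C@:5]23O[C@H:3]([CH:6]=[CH:1]2)[C:8](C(F)(F)F)=[C:4]3C(F)(F)F)c1>>N#Cc1cccc(-[c:5]2o[cH:3][c:8](C(F)(F)F)[c:4]2C(F)(F)F)c1.[CH:1]#[CH:6]` are C5-C1 and C3-C6; no bond has to be made. As drawn, from left to right, this step is a retro-Diels-Alder loss of an alkyne from a 7-oxanorbornadiene to a furan.

The reactant is a bicycle of seven ring atoms. Its six-membered carbocycle runs C5, C1, C6, C3, C8, C4, and an unlabelled oxygen atom bridges C5 and C3. The two bridgeheads carry different substituents: C5 bears a phenyl ring with a cyano group meta to the point of attachment and has no hydrogen, and C3 bears one hydrogen. Two two-carbon links join these bridgeheads. One is the double bond C6-C1, with one hydrogen on each carbon and no other substituent. The other is the double bond C4-C8, with a trifluoromethyl group on each carbon.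

The two bonds that break are those holding the unsubstituted link to the bridgeheads: C5-C1 at the aryl-bearing end and C3-C6 at the hydrogen-bearing end. C1 and C6 leave as a two-carbon molecule, acetylene, and C6-C1 is its triple bond. The oxygen atom keeps both of its carbon-oxygen bonds. With C5, C4, C8 and C3 it already forms a five-membered ring in the reactant, and that ring is the one that becomes the furan. C4-C8 drops to a single bond, and C5-C4 and C8-C3 each rise to a double bond. In the furan, C5 bears the aryl ring, C3 its hydrogen, and C4 and C8 the two trifluoromethyl groups on adjacent carbons.

Both barriers are electronic energies in the gas phase, counted from the reactant at its lowest located minimum, on geometries from B3LYP-D3(BJ)/def2-SVP. 34.3 kcal/mol at B3LYP/def2-SVP, 34.3 kcal/mol at B3LYP-D3(BJ)/def2-SVP: this step's barrier moves by 0.0 kcal/mol between the two. For that change the class's median is 0.0 kcal/mol over 193 steps computed alike; eight of ten lie between -0.5 kcal/mol and +0.7 kcal/mol; this step lies inside that span. The class's median move, 0.0 kcal/mol, is small: what counts on a next step of this class computed alike is the allowance: the barrier at B3LYP/def2-SVP with the median added came within 0.7 kcal/mol of the barrier at B3LYP-D3(BJ)/def2-SVP in eight of ten or more of these steps. For this step too the sum came within the allowance: 34.3 kcal/mol, 0.0 kcal/mol from its barrier at B3LYP-D3(BJ)/def2-SVP; with nothing added the two barriers lie 0.0 kcal/mol apart; this step is itself among the 193 steps counted.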